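`c1cc([C:10]([CH:6]=[C:5]=[O:7])=[O:9])co1.C[C:1]#[CH:8]>>C[c:1]1[o:9][c:10](-c2ccoc2)[cH:6][c:5](=[O:7])[cH:8]1`

`c1cc([C:10]([CH:6]=[C:5]=[O:7])=[O:9])co1.CO[C:1]#[CH:8]>>CO[c:1]1[o:9][c:10](-c2ccoc2)[cH:6][c:5](=[O:7])[cH:8]1`

The two reactions shown share their class: either one, taken from left to right as drawn, is a [4+2] cycloaddition of an alpha-oxoketene with an alkyne to a 4H-pyran-4-one.

Both reactions start from the same alpha-oxoketene, a furan ring on the ketone carbon C10, which carries O9 and is joined through C6 to the ketene carbon C5, which carries O7. Next to it on the left-hand side of each reaction stands an alkyne with its triple bond between C1 and C8, and a hydrogen on C8. The right-hand side of each reaction is one molecule: a six-membered ring made up of C1, O9, C10, C6, C5 and C8, with C5 now a ring ketone carbon.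

The right-hand side has two bonds that the left-hand side does not have: O9-C1 and C5-C8. Nothing breaks apart as drawn. Between atoms that were already joined, O9-C10 and C6-C5 drop to single bonds, C10-C6 rises to a double bond, and C1-C8 drops from a triple to a double bond.

The one group that changes between the reactions is the group on C1: a methyl group in the methyl member, a methoxy group in the methoxy member. On the left-hand side it sits directly on the alkyne carbon C1. On the right-hand side it sits on that same atom, now the ring carbon bonded to O9 and C8, and in both places that atom is one whose bonds change.

Only the kind of energy changes; level and medium stay B3LYP-D3(BJ)/def2-SVP and the gas phase; which member has the lower, that is the more negative, reaction energy is said only for differences above 1.0 kcal/mol; a reaction energy is, for both members, the difference between the separate, relaxed molecules of the two sides, left-hand side subtracted from right-hand side; the four numbers rest on the structures optimised at B3LYP-D3(BJ)/def2-SVP, on which the harmonic frequencies are computed at the same level; free energy is meant at 298.15 K, with each molecule as an ideal gas at 1 atm; both reactions join two molecules into one; the entropy lost with the free motion of two molecules enters only the free energy, with a plus sign.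

In electronic energy the reaction energy of the methyl member is -64.1 kcal/mol and that of the methoxy member -76.3 kcal/mol; the two differ by 12.2 kcal/mol, with the methoxy member the lower.

The methyl member has a reaction energy of -45.6 kcal/mol in free energy, the methoxy member one of -56.4 kcal/mol: the methoxy member is lower in reaction energy by 10.8 kcal/mol.

On paper, the methoxy member's reaction forwards and the methyl member's backwards add up to an exchange, whose energy is the methoxy member's reaction energy less the methyl member's.

The step from electronic energy to free energy changes the reaction energy of the methyl member by +18.5 kcal/mol and that of the methoxy member by +19.9 kcal/mol; the difference was -12.2 kcal/mol and becomes -10.8 kcal/mol: a change of 1.4 kcal/mol.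

For 333 pairs from 229 reactions of the class, signs aside, the median is 18.8 kcal/mol for a reaction energy's shift and 0.5 kcal/mol for a difference's change, and 1.1 kcal/mol bounds the change in eight pairs out of ten; for the 217 pairs that can be ranked in electronic energy, the ranking in free energy is the same in 201, reversed in none and too close to call in 16; that count includes this pair.

Given a further pair from this class, take the difference in free energy to be its value in electronic energy: within 1.1 kcal/mol of that value eight times out of ten; the lower member stays the lower in 201 of 217 pairs that can be ranked; the 0.5 kcal/mol of a difference compares with 18.8 kcal/mol for a reaction energy on its own: at least double; the counts compare one setting with the other and give no verdict on the harmonic treatment.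

This pair's own difference changes by 1.4 kcal/mol between the two settings, outside the rule's 1.1 kcal/mol; the methoxy member stays the lower member, in electronic energy and in free energy.

How often such an estimate holds was counted on some computed cases of the class; for further cases it may hold less often.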